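`Clc1ccccc1[N:7]=[N+:3]=[N-:2].CO/[CH:5]=[CH:4]/C=O`

I start with what is drawn. The azide chain runs N7, N3, N2. N7 carries a benzene ring, and the ring carbon next to the one on N7 carries a chlorine. Now the alkene. C5 carries a methoxy group through its oxygen. C4 carries the carbonyl group. C4-C5 is the double bond between them.

Next I write the change out in full: `Clc1ccccc1[N:7]=[N+:3]=[N-:2].CO/[CH:5]=[CH:4]/C=O>>CO[C@@H:5]1[N:2]=[N:3][N:7](c2ccccc2Cl)[C@H:4]1C=O`. As drawn, from left to right, this step is a 1,3-dipolar cycloaddition of an azide to an alkene.

Now I count. N7 bonds to C4. N2 bonds to C5. Two bonds form. The product holds a five-membered ring. I walk round it: C5 to N2, N2 to N3, N3 to N7, N7 to C4, C4 back to C5. C4-C5 drops to a single bond. N7-N3 drops to a single bond. The methoxy group stays on C5, the carbonyl group stays on C4, and the chlorinated ring stays on N7. N7, the nitrogen with the ring, ends up bonded to the carbon with the carbonyl group. N2, the far end of the chain, ends up bonded to the carbon with the methoxy group.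

I fix my conventions now: unless the sentence names something else, read every energy as electronic energy at B3LYP-D3(BJ)/def2-SVP in the gas phase and every barrier as measured from the complex of the two partners. Also, the charges are IAO charges and the bond orders are of Wiberg's kind, in the IAO basis.

I look at N7 and C4, and at N2 and C5. 1% of the way along the stretch of the path in which the bonds change, the electronic energy at B3LYP-D3(BJ)/def2-SVP in the gas phase lies 10.3 kcal/mol above the complex of the two partners; N7-C4 measures 2.49 Å (bond order 0.04), N2-C5 measures 2.52 Å (0.06).

Where does the transition state lie? The transition state comes at 50% of the stretch of the path in which the bonds change. At the transition state the reacting atoms form a ring of five atoms, and the carbonyl group on C4 is s-trans, its oxygen lying on the side of its bond to C4 away from the double bond C4-C5.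

How high is the barrier? The calculation puts the climb at a barrier that comes to 23.8 kcal/mol in electronic energy above the complex of the two partners at B3LYP-D3(BJ)/def2-SVP in the gas phase. Beside it stands a barrier that comes to 27.1 kcal/mol in electronic energy above the complex of the two partners at ωB97M-V/def2-TZVP//B3LYP-D3(BJ)/def2-SVP in the gas phase.

How far have the two forming bonds come at the transition state? At the transition state the two forming bonds stand, on average, at 43% of their change in bond order; under 40% counts as early and over 60% as late, so it is central; the per cent of the stretch measures something else, the place on the way. Along the path the bonds change in one stage.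

I turn to N7-C4 and N2-C5 once more. 95% of the way along the stretch of the path in which the bonds change, the electronic energy at B3LYP-D3(BJ)/def2-SVP in the gas phase lies 2.6 kcal/mol above the complex of the two partners; N7-C4 measures 1.63 Å (bond order 0.85), N2-C5 measures 1.55 Å (0.91). The point at 95% of that stretch is not the path's end: its energy stands 11.2 kcal/mol above the minimum at the product end of the path. The calculation finds a reaction energy of -8.6 kcal/mol in electronic energy between the minima at the two ends of the path at B3LYP-D3(BJ)/def2-SVP in the gas phase. This step's reaction energy is better taken from ωB97M-V/def2-TZVP, which on the same geometries gives -17.3 kcal/mol.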